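`FC(F)(F)/[CH:9]=[CH:2]/[CH:6]=[CH2:3].CC(=O)/[CH:5]=[CH:4]/Cl`

What does the group on C9 of the diene do to the barrier and to the transition state of this ring closure? The trifluoromethyl member is `FC(F)(F)/[CH:9]=[CH:2]/[CH:6]=[CH2:3].CC(=O)/[CH:5]=[CH:4]/Cl>>CC(=O)[C@H:5]1[C@H:9](C(F)(F)F)[CH:2]=[CH:6][CH2:3][C@@H:4]1Cl`. The chloro member carries the diene `C=C/C=C/Cl` in its place and keeps the same partner, `CC(=O)/C=C/Cl`.

The structures give the frame of the answer. C3 joins C4 and C9 joins C5, so a six-membered ring closes, and C3-C4 and C9-C5 are the two new bonds. C6-C2 rises to a double bond, while C3-C6, C2-C9 and C4-C5 drop to single bonds. The varied group stands on C9, an atom that takes on a new bond in this step. The other new bond, C3-C4, lies at the unsubstituted end of the diene.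

This leaves three questions. How high is the barrier with each group? How long is C9-C5 at each transition state? What happens at C3-C4 and at the charge on C9?

For the energies, the level is ωB97M-V/def2-TZVP//B3LYP-D3(BJ)/def2-SVP in the gas phase and the energies are given in electronic energy, unless something else is named; a barrier is counted from the separated molecules. Each member's transition state is the exo one; the endo paths are not compared here. In the calculation, from the chloro member to the trifluoromethyl member the barrier in electronic energy above the separated molecules at ωB97M-V/def2-TZVP//B3LYP-D3(BJ)/def2-SVP in the gas phase goes up by 1.7 kcal/mol, from 17.1 kcal/mol to 18.8 kcal/mol.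

Now the transition states. For these, the bond orders are of Wiberg's kind, in the IAO basis and the charges are IAO charges, at B3LYP-D3(BJ)/def2-SVP. As for the position on the path, the transition state is early in both members.

The bond at the varied carbon comes up next. The trifluoromethyl member shows C9-C5 measuring 2.43 Å at the transition state of the trifluoromethyl member, and the chloro member shows C9-C5 measuring 2.46 Å at the transition state of the chloro member.

The two new bonds can then be set side by side within each member. C9-C5 at the transition state of the trifluoromethyl member, 2.43 Å, is longer than C3-C4, 2.09 Å. C9-C5 at the transition state of the chloro member, 2.46 Å, is longer than C3-C4, 2.07 Å, and C3-C4 is further along than C9-C5 at the transition state of the chloro member.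

Set against each other, the two members are about the same in the C3-C4 distance, the charge on C3, the charge on C4 and the charge on C5, all at the transition state. The carbon that carries the group still needs a look: the charge on C9 at the transition state of the chloro member, -0.13 e, is more positive than that at the transition state of the trifluoromethyl member, -0.18 e.

The step ends in the six-membered ring, `CC(=O)[C@H]1[C@H](C(F)(F)F)C=CC[C@@H]1Cl` for the trifluoromethyl member and `CC(=O)[C@H]1[C@H](Cl)C=CC[C@@H]1Cl` for the chloro member, and the reaction energy in electronic energy between the separate, relaxed molecules of the two sides at ωB97M-V/def2-TZVP//B3LYP-D3(BJ)/def2-SVP in the gas phase for the chloro member, -49.3 kcal/mol, and that for the trifluoromethyl member, -49.8 kcal/mol, are about the same.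

A second pair of barriers closes the answer: the barrier in electronic energy above the separated molecules at B3LYP-D3(BJ)/def2-SVP in the gas phase for the trifluoromethyl member, 11.1 kcal/mol, is higher than that for the chloro member, 9.5 kcal/mol.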